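`O=[C:3]1[CH2:1][CH2:4][N:7]1c1c(F)c(F)c(F)c(F)c1F`

Groups on the drawing, taken in turn: N7 carries a pentafluorophenyl group, C3 next to it carries the carbonyl oxygen, and C1 and C4 are bare methylene carbons with two hydrogens each. The step as drawn is `O=[C:3]1[CH2:1][CH2:4][N:7]1c1c(F)c(F)c(F)c(F)c1F>>O=[C:3]=[N:7]c1c(F)c(F)c(F)c(F)c1F.[CH2:1]=[CH2:4]`.

The step drawn here, read from left to right, is a [2+2] cycloreversion of a beta-lactam to an alkene and an isocyanate.

Left side, one molecule: the N-aryl lactam `O=[C:3]1[CH2:1][CH2:4][N:7]1c1c(F)c(F)c(F)c(F)c1F`. The lactam ring of this molecule has four members. Going round it, C3 is bonded to C1, C1 to C4, C4 to N7, and N7 back to C3. On the aryl ring, five fluorines occupy every position apart from the carbon bonded to N7, so both positions flanking that carbon hold fluorine.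

Right side, two molecules: the aryl isocyanate `O=C=Nc1c(F)c(F)c(F)c(F)c1F` and ethylene, the alkene `C=C`. All three species are neutral as drawn.

Two bonds break, C1-C3 and C4-N7. They sit on opposite edges of the ring and share no atom, which cuts the ring into a pair of two-atom pieces: C1 with C4, and C3 with N7. Neither of these pairs is a new connection, since C1-C4 and N7-C3 are both single bonds in the lactam. C1-C4 rises to a double bond and becomes ethylene. N7-C3 rises to a double bond as well, and C3 then stands between two double bonds, one to the carbonyl oxygen and one to N7, with the pentafluorophenyl group on N7.

Both reaction energies are taken between the separate, relaxed molecules of the two sides, the reactant side's energy being taken off the product side's; in this class one molecule becomes two; a single level serves throughout, B3LYP-D3(BJ)/def2-SVP in the gas phase, for geometries and harmonic frequencies too; each species counts as an ideal gas at 1 atm, 298.15 K. In electronic energy the reaction energy is 17.7 kcal/mol, in free energy 1.8 kcal/mol: this step's correction comes to -15.9 kcal/mol. By itself the entropy term is -12.9 kcal/mol: each of the two products has translation and rotation of its own, where the one reactant had a single share; beside the entropy term stands -3.0 kcal/mol of zero-point energy and thermal enthalpy. For the 8,144 computed steps of whatever class in which one molecule becomes two, the largest with 24 non-hydrogen atoms, the corrections have their median at -15.1 kcal/mol; -17.1 kcal/mol to -13.3 kcal/mol holds four in five; so a step of no known class is estimated by its electronic reaction energy less 15.1 kcal/mol, with 2.0 kcal/mol as the margin. The margin is too narrow for some kinds of splitting, though, which take off about 18 kcal/mol. For the 46 steps counted in this class alone the correction has a median of -16.8 kcal/mol and spans -17.9 kcal/mol to -16.2 kcal/mol in four cases of five; this step's own correction lies over that range. For a further step of the class: take 16.8 kcal/mol off its electronic reaction energy to obtain the one in free energy; margin 1.1 kcal/mol, as far as that range reaches from the median; the two margins come from how far the corrections scatter; the error of the level itself is in neither. On this step, by the count of molecules alone, 17.7 kcal/mol less 15.1 kcal/mol gives 2.6 kcal/mol, 0.8 kcal/mol from the computed 1.8 kcal/mol: inside the count's margin of 2.0 kcal/mol. With the class known, 17.7 kcal/mol less 16.8 kcal/mol comes to 0.9 kcal/mol, which leaves 0.9 kcal/mol to the computed 1.8 kcal/mol, inside the class's margin of 1.1 kcal/mol; here the coarser rule comes nearer; since the class's margin is the longer side of the class's range, a step beyond the end nearer the median can still lie inside that margin.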